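Here on the board is the step, and we take it slowly: `C[B:2](C)[C:6](C)(C)[C:9](C(F)(F)F)=[O:3]>>C[B:2](C)[O:3][C:9](C(F)(F)F)=[C:6](C)C`.

The forecaster thought of the carbonyl oxygen at once: its lone pair should be able to reach the empty orbital on boron from the very start.

The step drawn here, read from left to right, is a 1,3-shift of boron from carbon to oxygen in an alpha-boryl ketone.

Let us read the drawing with care before going on. B2 carries two methyl groups and is bonded to C6, which carries two methyl groups of its own. C9 is the carbonyl carbon, joined to C6, to O3 and to a trifluoromethyl group. In the product B2 sits on O3, and C6 and C9 share a double bond. So B2-O3 forms and B2-C6 breaks, while C9-O3 drops to a single bond and C6-C9 rises to a double bond.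

Now we pick up the forecaster's line of thought again. The forecaster reasoned that a bond from boron to oxygen would be much stronger than a bond from boron to a quaternary carbon. It concluded that the step would be strongly exothermic. The forecaster reasoned that the two methyl groups on C6 would weaken the bond to boron. The forecaster argued that the trifluoromethyl group on C9 would slightly raise the cost of that first contact between oxygen and boron. With oxygen reaching the empty orbital at small geometric cost, the barrier should be low. The forecaster expected an early transition state that would resemble the reactant. At that point B2-C6 should have begun to stretch, and B2-O3 should still be long.

Now we turn to the calculation, and we take the two bond lengths one at a time. We start from the bond that has to break, with B2-C6 measuring 1.61 Å at the reactant end of the path. The optimised saddle point has B2-C6 measuring 1.87 Å at the transition state. The forecast of 1.85 Å for B2-C6 proved 0.02 Å too short, which counts as a hit.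

On the oxygen side we have B2-O3 measuring 1.38 Å at the product end of the path. In the saddle-point geometry we then see B2-O3 measuring 1.62 Å at the transition state. The forecast of 1.75 Å for B2-O3 proved 0.13 Å too long, which counts as a hit.

That settles the geometry of the two bonds, so how high is the climb? We fix our terms on the board to answer that. The setting, unless another is named: electronic energy, ωB97M-V/def2-TZVP//B3LYP-D3(BJ)/def2-SVP, the gas phase, with a barrier measured from the reactant at its lowest located minimum. The step as a whole comes with a reaction energy of -23.1 kcal/mol between the reactant and the product, each at its lowest located minimum, in electronic energy at ωB97M-V/def2-TZVP//B3LYP-D3(BJ)/def2-SVP in the gas phase. The climb on the way there comes out as a 15.7 kcal/mol barrier above the reactant at its lowest located minimum, in electronic energy at ωB97M-V/def2-TZVP//B3LYP-D3(BJ)/def2-SVP in the gas phase. The blind forecast of 12.0 kcal/mol for the barrier in electronic energy above the reactant at its lowest located minimum at ωB97M-V/def2-TZVP//B3LYP-D3(BJ)/def2-SVP in the gas phase proved 3.7 kcal/mol too low.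

What does the bonding at the saddle point look like? We need one more definition on the board. By bond order is meant the Wiberg bond order in the IAO basis, by charge the IAO charge, at B3LYP-D3(BJ)/def2-SVP. The two bonds at boron show a B2-O3 bond order of 0.66 at the transition state and a B2-C6 bond order of 0.55. Across the carbon and oxygen atoms of the old carbonyl unit we read a C6-C9 bond order of 1.24 and a C9-O3 bond order of 1.41.

Let us write the charges beside one another, atom by atom. Boron goes from a charge of 0.36 e on B2 at the reactant end of the path to a charge of 0.30 e on B2 at the transition state. Oxygen goes from a charge of -0.37 e on O3 at the reactant end of the path to a charge of -0.32 e on O3 at the transition state. The carbon that lets go of boron goes from a charge of -0.13 e on C6 at the reactant end of the path to a charge of -0.09 e on C6 at the transition state.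

Next comes the motion itself. The path has a single stage, and the saddle point on it has a single imaginary frequency of 265i cm-1. B2-C6 makes up 68% of the stretching of the two forming and breaking bonds in the imaginary mode, and B2-O3 makes up 32% of the stretching of the two forming and breaking bonds in the imaginary mode.

That leaves the question of position on the path: how far have the two bonds come? B2-O3 stands at 56% of its change in bond order at the transition state, and B2-C6 stands at 40% of its change in bond order. On average the two forming and breaking bonds stand at 48% of their change in bond order. The blind forecast that the transition state would be early does not hold: this is a central transition state.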